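`[BH3-:5][NH3+:6].C/[N:4]=[CH:3]/c1ccncc1`

On seeing the two molecules, the forecaster thought of a double hydrogen transfer through a ring of the six atoms B5, H5, C3, N4, H6 and N6. The drawn structures show what has to happen. H5 leaves boron, so B5-H5 breaks, and H5-C3 forms. H6 leaves the ammonium-like nitrogen, so H6-N6 breaks, and H6-N4 forms. To fix the names, partner A is `[BH3-:5][NH3+:6]`, which bears H5, N6, B5 and H6, and partner B is `C/[N:4]=[CH:3]/c1ccncc1`, which bears C3 and N4.

How high would the climb be? The forecaster reasoned that the polarity of the imine should suit the polarity of the hydrogen source. It reasoned that the pyridyl ring should make C3 ready to take a hydride, and that N4 should take the proton. It thought that the conjugation of the double bond with the ring would have to be given up. The forecaster argued that the entropy of ordering the ring would be paid already in the complex, but that the bond from boron to H5 would have to be broken to a considerable degree. From this the forecaster inferred its value for the barrier.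

How long would the two breaking bonds be at the saddle point? The forecaster expected the hydride to move ahead of the proton. It reasoned that the bond from boron to hydrogen should be the weaker and the more polarizable one, so that it should be stretched considerably. The forecaster thought that the bond from N6 to H6 would be strong, and that it should be lengthened only a little.

Where on the path would the saddle point lie? The forecaster concluded that it should be central.

Now to the calculation, beginning with the geometry. On the proton side, the complex starts from an H6-N6 distance of 1.04 Å at the reactant end of the path, and the optimised saddle point has an H6-N6 distance of 1.29 Å at the transition state. For this bond, the forecast of 1.14 Å for H6-N6 came out 0.15 Å too short, which counts as a hit. The new bond to the imine nitrogen is found with an H6-N4 distance of 1.29 Å.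

The hydride side comes next. The bond to boron begins with a B5-H5 distance of 1.23 Å at the reactant end of the path, and the saddle point shows a B5-H5 distance of 1.34 Å at the transition state. The forecast of 1.42 Å for B5-H5 came out 0.08 Å too long, which counts as a hit. Across the ring stands an H5-C3 distance of 1.60 Å.

What moves in the mode that carries the system over the top? The saddle point has a single imaginary frequency of 1305i cm-1. Within that motion, of the stretching of the four forming and breaking bonds in the imaginary mode, H6-N6 makes up 44%, and of the stretching of the four forming and breaking bonds in the imaginary mode, H6-N4 makes up 41%. On the other side of the ring, of the stretching of the four forming and breaking bonds in the imaginary mode, B5-H5 makes up 5%.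

What does the climb cost? A word on conventions: unless something else is named, an energy here is a free energy (harmonic, 1 M) at ωB97M-V/def2-TZVP on geometries from B3LYP-D3(BJ)/def2-SVP in the gas phase, and a barrier is counted from the complex of the two partners. In the fragment analysis, the 32.8 kcal/mol of electronic energy to distort partner A, the 8.8 kcal/mol of electronic energy to distort partner B and the electronic interaction energy of -34.8 kcal/mol between them add up to the barrier of 6.8 kcal/mol in electronic energy above the separated molecules at B3LYP-D3(BJ)/def2-SVP in the gas phase. The quantity that was asked for is a barrier in free energy (harmonic, 1 M) above the complex of the two partners at ωB97M-V/def2-TZVP//B3LYP-D3(BJ)/def2-SVP in the gas phase that comes to 21.6 kcal/mol. As to that height, the blind forecast of 25.0 kcal/mol for the barrier in free energy (harmonic, 1 M) above the complex of the two partners at ωB97M-V/def2-TZVP//B3LYP-D3(BJ)/def2-SVP in the gas phase came out 3.4 kcal/mol too high. Beyond the saddle point the computed path ends with a -22.1 kcal/mol reaction energy in free energy (harmonic, 1 M) between the minima at the two ends of the path at ωB97M-V/def2-TZVP//B3LYP-D3(BJ)/def2-SVP in the gas phase.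

How far have the bonds come at the top? Here by bond order is meant the Wiberg bond order in the IAO basis, by charge the IAO charge, at B3LYP-D3(BJ)/def2-SVP. For the proton, H6-N6 stands at 43% of its change in bond order at the transition state, and H6-N4 stands at 43% of its change in bond order. For the hydride, B5-H5 stands at 36% of its change in bond order, and H5-C3 stands at 30% of its change in bond order. The forecast that the hydride would move ahead of the proton does not hold: by these bond orders the proton is ahead. Over the whole ring, the four forming and breaking bonds have made 38% of their change in bond order on average. On the place of the saddle point along the path, the blind forecast that the transition state would be central does not hold: this is an early transition state.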